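What could the forecaster see? The structures, the bonds that change, the level and the medium. What could it not see? Any number from the calculation. I write the step down: `C[CH:2]1[CH:8]=[C:3]1N>>C[C:2]1=[CH:8][CH:3]1N`.

I read the left side. There is a three-membered ring of C2, C3 and C8. C2 carries the methyl group and H2. C3 carries the amino group. C3 and C8 share the double bond. On the right side the former H2 is bonded to C3, and the double bond lies between C2 and C8. One bond forms, C3-H2. One breaks, C2-H2. C2-C8 rises to a double bond. C3-C8 drops to a single bond.

Now I follow the forecaster. The forecaster pictured H2 bridging the edge between C2 and C3 through three centres. It judged such a shift electronically disfavoured. It thought the amino lone pair might trim the barrier somewhat. The forecaster argued that the amino group on the double bond gave the reactant a stabilising conjugation. It reasoned that this conjugation would be lost once C3 was saturated. The forecaster concluded that the step would be uphill. It inferred that the transition state should resemble the product. That would put C3-H2 shorter than C2-H2, with H2 past the midpoint. The forecaster concluded that the transition state would be late. It guessed a figure for the barrier and for each of the two lengths.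

I turn to the calculation now. I fix the ground for energies: energies are given in electronic energy at M06-2X/def2-TZVP//B3LYP-D3(BJ)/def2-SVP in the gas phase, unless something else is named, and a barrier is counted from the minimum at the reactant end of the path. I take the shape of the path next. The path has a single stage. What does the whole step cost? The calculation arrives at a reaction energy in electronic energy between the minima at the two ends of the path at M06-2X/def2-TZVP//B3LYP-D3(BJ)/def2-SVP in the gas phase that comes to 2.7 kcal/mol. How high is the climb? The computed profile has a barrier of 81.1 kcal/mol in electronic energy above the minimum at the reactant end of the path at M06-2X/def2-TZVP//B3LYP-D3(BJ)/def2-SVP in the gas phase. The blind forecast of 55.0 kcal/mol for the barrier in electronic energy above the minimum at the reactant end of the path at M06-2X/def2-TZVP//B3LYP-D3(BJ)/def2-SVP in the gas phase lies 26.1 kcal/mol under the calculated value.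

I go to the moving hydrogen. I begin with the bond that breaks. The optimised structures have C2-H2 measuring 1.11 Å at the reactant end of the path and C2-H2 measuring 1.90 Å at the transition state. The forecast of 1.45 Å for C2-H2 is 0.45 Å shorter than the calculated value.

Now the bond that forms. The computed path has C3-H2 measuring 1.11 Å at the product end of the path and C3-H2 measuring 1.82 Å at the transition state. The forecast of 1.30 Å for C3-H2 is 0.52 Å shorter than the calculated value.

Lengths are done, and I want the electrons. One convention comes in here: the charges are IAO charges and the bond orders are of Wiberg's kind, in the IAO basis, at B3LYP-D3(BJ)/def2-SVP. I start with the hydrogen in transit. The calculation places 0.09 e on H2 at the reactant end of the path, then -0.39 e on H2 at the transition state. The carbon it leaves has -0.09 e on C2 at the reactant end of the path, then 0.14 e on C2 at the transition state. The carbon it reaches has 0.11 e on C3 at the reactant end of the path, then 0.22 e on C3 at the transition state.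

Next I look at the bonds at the saddle point. The ring shows a C2-C8 bond order of 1.30 and a C3-C8 bond order of 1.10. The hydrogen's two contacts show a C3-H2 bond order of 0.21 and a C2-H2 bond order of 0.16.

How far has each contact come? On the forming side, C3-H2 has made 22% of its change in bond order. On the breaking side, C2-H2 has made 84% of its change in bond order. I set the pair side by side: on average the two forming and breaking bonds stand at 53% of their change in bond order. That leaves the overall character of this step. The blind forecast that the transition state would be late does not hold: this is a central transition state.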